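`O=C1CC[N+:7](=[CH2:9])[N-:3]1.CC(=O)O[CH:2]=[CH2:6]>>CC(=O)O[C@@H:2]1[N:3]2C(=O)CC[N:7]2[CH2:9][CH2:6]1`

`O=C1CC[N+:7](=[CH2:9])[N-:3]1.C[CH:2]=[CH2:6]>>C[C@@H:2]1[N:3]2C(=O)CC[N:7]2[CH2:9][CH2:6]1`

The two reactions drawn here belong to one class: read from left to right, each is a 1,3-dipolar cycloaddition of an azomethine imine to an alkene.

The azomethine imine is the same molecule in the acetoxy member and the methyl member: a five-membered ring of two adjacent nitrogens, two methylene carbons and a carbonyl carbon. N3 is bonded to the carbonyl carbon and carries the formal negative charge. N7 carries the formal positive charge and a double bond to C9, a methylene carbon outside the ring. The alkene is terminal in both members, with C6 as its methylene end and C2 as the carbon that bears a substituent. The bond changes as drawn are also common to both reactions: C9-C6 forms, N3-C2 forms, C9-N7 drops to a single bond, and C6-C2 drops to a single bond. No bond is drawn as breaking. The one group that is changed stands on C2, an atom that gains a bond: an acetoxy group, attached through its oxygen, in the acetoxy member, and a methyl group in the methyl member. Each product is neutral and bicyclic, with the original ring fused to a new five-membered ring through the two nitrogens. The remaining atoms of the new ring are C9, C6 and C2, and C2 keeps its substituent.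

No lower barrier is named where the two lie within 1.0 kcal/mol; every barrier below is an electronic energy in the gas phase; either member's barrier starts from the separated molecules; both levels use one set of geometries, optimised at B3LYP-D3(BJ)/def2-SVP.

At B3LYP/def2-SVP the calculation gives 12.8 kcal/mol for the acetoxy member and 11.4 kcal/mol for the methyl member; the gap is 1.4 kcal/mol, and the lower barrier is the methyl member's.

At B3LYP-D3(BJ)/def2-SVP, the acetoxy member has a barrier of 3.9 kcal/mol and the methyl member one of 3.5 kcal/mol; with 0.4 kcal/mol between the two, the barriers are too close to call.

From B3LYP/def2-SVP to B3LYP-D3(BJ)/def2-SVP the acetoxy member's barrier moves by -8.9 kcal/mol and the methyl member's by -7.9 kcal/mol; the gap between the two, counted as the methyl member's barrier less the acetoxy member's, changes from -1.4 kcal/mol to -0.4 kcal/mol, by 1.0 kcal/mol.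

Among 66 counted pairs that 96 reactions of the class form, a gap moves by 0.7 kcal/mol in the median where a barrier moves by 9.3 kcal/mol (sizes alone), and by 1.3 kcal/mol or less in eight pairs of ten; where the gap is called at B3LYP/def2-SVP, in 42 pairs, the order holds at B3LYP-D3(BJ)/def2-SVP in 34, turns in none and is too close to call in 8; this pair is among those counted.

If a further pair of this class is in question, the gap at B3LYP/def2-SVP carries over to B3LYP-D3(BJ)/def2-SVP as it is, within 1.3 kcal/mol in eight cases of ten; against a gap's 0.7 kcal/mol, a barrier's own median move is 9.3 kcal/mol: twice as much or more; the 1.3 kcal/mol comes from the spread of the gaps' moves and says nothing of the error of either level.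

Worked on this pair: a move of 1.0 kcal/mol, within the allowance of 1.3 kcal/mol; and the order that is called at B3LYP/def2-SVP cannot be called at B3LYP-D3(BJ)/def2-SVP.

How often such an estimate holds was counted on some computed cases of the class; for further cases it may hold less often.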